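The question is which bonds change between which atoms in `[BH3-:5][NH3+:9].c1ccc(/[CH:4]=[N:7]/c2ccoc2)cc1>>[BH2:5][NH2:9].c1ccc([CH2:4][NH:7]c2ccoc2)cc1`, and what barrier the calculation finds for this step.

The step drawn here, read from left to right, is a transfer of two hydrogens from an amine borane to an imine.

The amine borane `[BH3-:5][NH3+:9]` has three hydrogens on boron B5 and three on nitrogen N9, and it is drawn with a formal negative charge on B5 and a formal positive charge on N9. H5 is one of the hydrogens on B5, and H9 is one of those on N9. The imine `[CH:4](=[N:7]\c1ccoc1)/c1ccccc1` has its reacting atoms in the C4-N7 double bond. C4 carries a phenyl ring and one hydrogen. N7 carries a furan ring, a ring of five atoms with one oxygen, joined through a ring carbon that has no bond to that oxygen. Two bonds form and two break. H5 passes from B5 to C4: B5-H5 breaks and H5-C4 forms. H9 passes from N9 to N7: H9-N9 breaks and H9-N7 forms. The C4-N7 bond drops to a single bond. The product `[BH2:5][NH2:9]` has two hydrogens on B5 and two on N9, with B5 bonded to N9 and both atoms drawn uncharged. In the product `c1ccc([CH2:4][NH:7]c2ccoc2)cc1`, C4 carries the phenyl ring, the former H5 and the hydrogen it had in the imine, and N7 carries the furan ring, the former H9 and C4.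

Nothing was optimised in a solvent model: the gas-phase geometries are kept, and the energy in such a model is computed on them as they are; the zero of every barrier is the separated molecules; barriers are told in electronic energy, at B3LYP-D3(BJ)/def2-SVP. This step has a barrier of 5.5 kcal/mol in the gas phase and one of 15.2 kcal/mol in a conductor-like polarizable continuum model of acetonitrile, a shift of +9.7 kcal/mol with the change of medium. Looking at all 117 counted steps of this class, the shift of the barrier has +9.4 kcal/mol as its median and +6.9 kcal/mol to +11.1 kcal/mol as the span of eight in ten; this step belongs to those counted and lies within that span. If a further step of this class is in question, the barrier in the conductor-like model of acetonitrile is estimated as the one in the gas phase plus 9.4 kcal/mol, in most cases within 2.5 kcal/mol (so far does the span reach from its median); that margin is on the change of medium alone. This step's barrier by the rule is 5.5 kcal/mol plus 9.4 kcal/mol, which is 14.9 kcal/mol; computed in the conductor-like model of acetonitrile, the barrier is 15.2 kcal/mol; the two lie 0.3 kcal/mol apart, inside the margin; had nothing been added, 9.7 kcal/mol would lie between the two.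

How often such an estimate holds was counted on some computed cases of the class; for further cases it may hold less often.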